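The forecaster thought of a sigmatropic shift as soon as it saw the two structures side by side. Let us put them on the board ourselves. The reactant is `CO[C:8]([S:4][CH2:2][CH:9]=[CH2:6])=[CH2:3]` and the product is `CO[C:8](=[S:4])[CH2:3][CH2:6][CH:9]=[CH2:2]`. In the reactant, sulfur S4 is tied on one side to the methylene carbon C2 of an allyl group and on the other side to C8, which carries a methoxy group and a terminal methylene, C3. Going round, we pass C3, C8, S4, C2, C9 and C6, and the six reacting atoms make up the ring at the saddle point, which the calculation has in the boat shape. As drawn, C3-C6 forms and S4-C2 breaks. C8-S4 rises to a double bond, and so does C2-C9. C3-C8 drops to a single bond, and C9-C6 does likewise.

Now the reasoning from the structures alone. The forecaster reasoned that the methoxy group on C8 would feed electron density into the vinyl sulfide end, and that this should weaken the sulfur-carbon bond while the new carbon-carbon bond grows. It reasoned that sulfur makes bonds that should be easy to stretch, so the barrier should sit under that of the oxygen analogue. Against this, the forecaster expected the boat arrangement to cost extra energy over a chair through eclipsing of the two allylic fragments. The barrier guess would then be a donor-assisted chair value with a boat penalty on top. For the geometry, the forecaster argued that the sulfur-carbon bond starts out long, so it should be stretched further still at the saddle point. The forming carbon-carbon contact was expected to be somewhat more open in the boat than in a chair. On the position, the forecaster judged that the bond changes should be roughly balanced in a moderately exothermic reaction, and it concluded that the transition state would be central.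

We turn to the calculation, geometry to begin with. We take the new carbon-carbon contact, which in the optimised saddle point shows a C3-C6 distance of 2.34 Å at the transition state, on its way to a C3-C6 distance of 1.55 Å at the product end of the path. The blind forecast of 2.30 Å for C3-C6 at the transition state is 0.04 Å shorter than the calculated value and counts as a hit. Across the ring lies the bond to sulfur, which starts from an S4-C2 distance of 1.85 Å at the reactant end of the path and reaches an S4-C2 distance of 2.36 Å at the transition state. For this second length, the forecast of 2.42 Å for S4-C2 is 0.06 Å longer than the calculated value and counts as a hit.

Next we ask what the climb costs, and for that we need a convention: energies are given in electronic energy at ωB97M-V/def2-TZVP//B3LYP-D3(BJ)/def2-SVP in the gas phase, unless something else is named, and a barrier is counted from the reactant at its lowest located minimum. Keeping the geometries fixed and changing only the method for the energy, we find that with the saddle point and the minima on both sides kept as optimised at B3LYP-D3(BJ)/def2-SVP, the barrier in electronic energy above the reactant at its lowest located minimum in the gas phase comes to 20.2 kcal/mol at B3LYP-D3(BJ)/def2-SVP, 19.4 kcal/mol at B3LYP-D3(BJ)/6-31G(d), 27.0 kcal/mol at ωB97X-D/6-311+G(d,p), 26.8 kcal/mol at ωB97X-D/def2-SVP and 28.1 kcal/mol at ωB97M-V/def2-TZVP. Regarding that final value, the blind forecast of 27.5 kcal/mol for the barrier in electronic energy above the reactant at its lowest located minimum at ωB97M-V/def2-TZVP//B3LYP-D3(BJ)/def2-SVP in the gas phase lies 0.6 kcal/mol under the calculated value and counts as a hit. The surroundings can be checked as well: going from the gas phase to the SMD (solvation model based on density) continuum model of toluene at B3LYP-D3(BJ)/def2-SVP, in electronic energy, moves the barrier, counted from the reactant at its lowest located minimum, by 0.3 kcal/mol, which counts as about the same. On the far side of the saddle point the computed balance is a -16.4 kcal/mol reaction energy in electronic energy between the separate, relaxed molecules of the two sides at ωB97M-V/def2-TZVP//B3LYP-D3(BJ)/def2-SVP in the gas phase.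

What remains is how far round the ring the electrons have moved when the system stands on top. A word on the bookkeeping: bond orders are Wiberg bond orders in the IAO basis and charges are IAO charges, at B3LYP-D3(BJ)/def2-SVP. At the top of the climb the analysis has a bond order of 0.31 for C3-C6 at the transition state and a bond order of 0.47 for S4-C2. Expressed as progress, C3-C6 stands at 31% of its change in bond order, while S4-C2 stands at 51% of its change in bond order. The four bonds that only change order can be read in pairs: on the sulfur side we have a bond order of 1.29 for C8-S4 and a bond order of 1.50 for C3-C8, and on the allyl side a bond order of 1.41 for C2-C9 and a bond order of 1.54 for C9-C6. Sulfur itself carries 0.08 e on S4 at the reactant end of the path and -0.10 e on S4 at the transition state. The analysis also returns a synchronicity of 0.76 at the transition state, and the path has a single stage. Averaging over the forming and the breaking bond, on average the two forming and breaking bonds stand at 41% of their change in bond order at the transition state. That brings us to where the saddle point sits along the path: the blind forecast that the transition state would be central holds: the transition state is central.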